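Bonds to make and break in `C/[N:5]=[CH:6]/[C:7](C#N)=[C:1](/C)[CH3:9]>>C[NH:5]/[CH:6]=[C:7](/C#N)[C:1](C)=[CH2:9]`: H9-N5 has to form and H9-C9 has to break. H9 sits on C9, a methyl carbon on C1, and its destination is the imine nitrogen N5, which carries a methyl group of its own. The atoms between run C9, C1, C7, C6, N5, and C7 bears the cyano group. In the drawn product C9-C1 rises to a double bond, C1-C7 drops to a single bond, C7-C6 rises to a double bond and C6-N5 drops to a single bond. As drawn, from left to right, this step is a [1,5] sigmatropic shift of hydrogen from a methyl group, cis to the imine carbon and facing the lone pair of nitrogen, to the nitrogen of a 1-azadiene, giving a dienamine.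

Questions for myself: how high is the saddle point above the reactant? How far does that figure move when the kind of energy changes, and how far when the level changes on the same geometries? And where does the step end relative to its start?

Convention for what comes next: unless something else is named, an energy here is an electronic energy at ωB97M-V/def2-TZVP on geometries from B3LYP-D3(BJ)/def2-SVP in the gas phase, and a barrier is counted from the reactant at its lowest located minimum. Starting from the bare electronic energy, this saddle point carries a barrier in electronic energy above the reactant at its lowest located minimum at ωB97M-V/def2-TZVP//B3LYP-D3(BJ)/def2-SVP in the gas phase that comes to 27.4 kcal/mol.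

Now the kind of energy, one stop at a time, same saddle point. With zero-point energy added in, the step shows a barrier in electronic energy with zero-point energy above the reactant at its lowest located minimum at ωB97M-V/def2-TZVP//B3LYP-D3(BJ)/def2-SVP in the gas phase that comes to 24.6 kcal/mol. Passing to enthalpy, the calculation arrives at a barrier in enthalpy above the reactant at its lowest located minimum at ωB97M-V/def2-TZVP//B3LYP-D3(BJ)/def2-SVP in the gas phase that comes to 24.2 kcal/mol. Free energy is next, with a barrier in free energy (harmonic, 1 atm) above the reactant at its lowest located minimum at ωB97M-V/def2-TZVP//B3LYP-D3(BJ)/def2-SVP in the gas phase that comes to 25.0 kcal/mol. A second view of that same move: going from electronic energy to free energy (harmonic, 1 atm) at B3LYP-D3(BJ)/def2-SVP in the gas phase lowers the barrier, counted from the reactant at its lowest located minimum, by 2.4 kcal/mol. The treatment of low modes after Grimme gives each vibration an entropy between that of a harmonic oscillator and that of a free rotor, nearing the rotor as the vibration softens, while zero-point energy and enthalpy stay harmonic. With that treatment the step has a barrier in free energy (low modes after Grimme, 1 atm) above the reactant at its lowest located minimum at ωB97M-V/def2-TZVP//B3LYP-D3(BJ)/def2-SVP in the gas phase that comes to 25.1 kcal/mol. The final switch is the standard state, where the harmonic modes give a barrier in free energy (harmonic, 1 M) above the reactant at its lowest located minimum at ωB97M-V/def2-TZVP//B3LYP-D3(BJ)/def2-SVP in the gas phase that comes to 25.0 kcal/mol. Low modes treated the Grimme way give a barrier in free energy (low modes after Grimme, 1 M) above the reactant at its lowest located minimum at ωB97M-V/def2-TZVP//B3LYP-D3(BJ)/def2-SVP in the gas phase that comes to 25.1 kcal/mol.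

Next, the level of theory. With the saddle point and the minima on both sides kept as optimised at B3LYP-D3(BJ)/def2-SVP, the barrier in electronic energy above the reactant at its lowest located minimum in the gas phase comes to 23.3 kcal/mol at B3LYP-D3(BJ)/def2-SVP, 27.3 kcal/mol at B3LYP/6-31G(d), 27.0 kcal/mol at B3LYP-D3(BJ)/6-31G(d) and 27.4 kcal/mol at ωB97M-V/def2-TZVP. Entry by entry, set against B3LYP-D3(BJ)/def2-SVP, B3LYP/6-31G(d)//B3LYP-D3(BJ)/def2-SVP raises the barrier, counted from the reactant at its lowest located minimum, by 4.0 kcal/mol, both in electronic energy in the gas phase. Likewise, set against B3LYP-D3(BJ)/def2-SVP, B3LYP-D3(BJ)/6-31G(d)//B3LYP-D3(BJ)/def2-SVP raises the barrier, counted from the reactant at its lowest located minimum, by 3.7 kcal/mol, both in electronic energy in the gas phase.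

Now the far end of the path. The step has a reaction energy in electronic energy between the minima at the two ends of the path at B3LYP-D3(BJ)/def2-SVP in the gas phase that comes to 0.0 kcal/mol. The same step shows a reaction energy in electronic energy between the minima at the two ends of the path at ωB97M-V/def2-TZVP//B3LYP-D3(BJ)/def2-SVP in the gas phase that comes to 0.9 kcal/mol.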